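`COC(=O)CC[C@@:5]1(F)[N:2]=[N:9]1>>COC(=O)CC[C:5]F.[N:2]#[N:9]`

`N#CC[C@:5]1([F:3])[N:2]=[N:9]1>>N#CC[C:5][F:3].[N:2]#[N:9]`

Read from left to right, both reactions drawn here are of one class: each is a loss of dinitrogen from a diazirine to a carbene.

Both reactions start from a three-membered diazirine ring whose one carbon carries a fluorine atom and a methylene group. The ring atoms are C5, N2 and N9, and a double bond joins N2 to N9. The (methoxycarbonyl)methyl member and the cyano member undergo the same change as drawn: C5-N2 and C5-N9 break, and N2-N9, a double bond in the ring, is a triple bond in the departing dinitrogen. The one group that is changed stands on the methylene carbon attached to C5. In the (methoxycarbonyl)methyl member, that carbon bears a further methylene carrying a methyl ester; in the cyano member, it bears a cyano group. Neither group is bonded to C5 or to a ring nitrogen: each sits further off from the reacting atoms, with the methylene carbon between it and C5. Each reaction gives two products: dinitrogen, made of N2 and N9, and a carbene in which C5 keeps two bonds, one to the fluorine atom and one to the methylene carbon.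

A gap is called only where it is larger than 1.0 kcal/mol; both kinds of energy are computed on one set of geometries, optimised at B3LYP-D3(BJ)/def2-SVP, with the harmonic frequencies from there; the zero of both barriers is the reactant at its lowest located minimum; the numbers compared are barriers at B3LYP-D3(BJ)/def2-SVP in the gas phase; 298.15 K and 1 atm, ideal gas, are the conditions of the free energies.

The (methoxycarbonyl)methyl member comes to a barrier of 35.5 kcal/mol in electronic energy, the cyano member to one of 36.3 kcal/mol, a gap of 0.8 kcal/mol: too close to call.

The (methoxycarbonyl)methyl member's barrier stands at 32.8 kcal/mol and the cyano member's at 34.0 kcal/mol in free energy: the two lie 1.2 kcal/mol apart, and the (methoxycarbonyl)methyl member has the lower barrier.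

The change from electronic energy to free energy moves the (methoxycarbonyl)methyl member's barrier by -2.7 kcal/mol and the cyano member's by -2.3 kcal/mol: the gap (the cyano member's barrier less the (methoxycarbonyl)methyl member's) goes from +0.8 kcal/mol to +1.2 kcal/mol and so moves by 0.4 kcal/mol.

For the 102 pairs counted in this class, which 78 reactions make up, by size, the median move is 2.3 kcal/mol for a barrier and 0.5 kcal/mol for a gap, and eight gaps of ten move by 1.2 kcal/mol or less; of the 60 pairs whose gap is called in electronic energy, the order in free energy is the same in 50, the reverse in none and too close to call in 10; this pair is among those counted.

Turning to a further pair of the class, the gap in free energy is estimated as the gap in electronic energy, plus or minus 1.2 kcal/mol in eight cases of ten; against a gap's 0.5 kcal/mol, a barrier's own median move is 2.3 kcal/mol: twice as much or more; these numbers are on the change of the kind of energy alone, not on how true the harmonic treatment is.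

This pair's gap moves by 0.4 kcal/mol, within the allowance of 1.2 kcal/mol; too close to call in electronic energy, the pair's order is called in free energy: the (methoxycarbonyl)methyl member has the lower barrier.

How often such an estimate holds was counted on some computed cases of the class; for further cases it may hold less often.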